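`C1COC([C:4](C2OCCO2)=[O+:6][O-:8])O1.C[OH:9]`

Two dioxolane rings sit on C4, the central carbon of the carbonyl oxide, in the reaction `C1COC([C:4](C2OCCO2)=[O+:6][O-:8])O1.C[OH:9]>>C[O:9][C:4](C1OCCO1)(C1OCCO1)[O:6][OH:8]`. The step drawn here, read from left to right, is an addition of the O-H bond of a single water or alcohol molecule across a carbonyl oxide, computed in the gas phase.

Each of these rings has five members, two oxygen atoms and three carbon atoms. C4 is joined to each ring through the ring carbon that lies between the two ring oxygens, and C4 itself carries no hydrogen. On the left, the first molecule has a double bond from C4 to O6; O6 carries a formal positive charge and a single bond to O8, and O8 carries a formal negative charge. The second molecule on the left is methanol, in which O9 carries a methyl group and H9. The right side holds one molecule, with no formal charges. C4-O9 forms, and this new bond makes O9 the oxygen of a methoxy group on C4. O9-H9 breaks. O8-H9 forms, as H9 passes from O9 to O8, and O8 becomes the terminal oxygen of a hydroperoxy group. C4-O6 drops to a single bond. In the product, C4 has four single bonds: to O9, to O6 and to one carbon of each dioxolane ring. The methoxy group and the hydroperoxy group therefore stand on the same carbon, and O6 is the atom that links C4 to O8.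

The geometries come from B3LYP-D3(BJ)/def2-SVP and stay the same at both levels; each reaction energy is taken between the separate, relaxed molecules of the two sides; all energies are electronic energies in the gas phase. For this step the calculation gives a reaction energy of -56.7 kcal/mol at M06-2X/def2-TZVP and of -54.3 kcal/mol at ωB97M-V/def2-TZVP: the reaction energy shifts by +2.4 kcal/mol. Within the class, over 95 counted steps, the median shift is +1.6 kcal/mol and eight of ten fall between +0.5 kcal/mol and +2.2 kcal/mol; among those counted, this step lies over that span. Given a further step of the class, the reaction energy at ωB97M-V/def2-TZVP is estimated as the one at M06-2X/def2-TZVP plus 1.6 kcal/mol, usually to within 1.1 kcal/mol (how far that span reaches from its median); it is the shift's spread that the margin measures: how near either level comes to the true value is another matter. This step by the rule: -56.7 kcal/mol plus 1.6 kcal/mol comes to -55.1 kcal/mol; the value computed at ωB97M-V/def2-TZVP is -54.3 kcal/mol; the difference, 0.8 kcal/mol, is inside the margin; a step beyond the span's end nearer the median can still lie inside the margin, which is the span's longer side.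

How often such an estimate holds was counted on some computed cases of the class; for further cases it may hold less often.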